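`CCC(=O)/[CH:2]=[CH:10]\C.C[C:6](=[O:8])[O:1][OH:4]`

C2 carries a carbonyl group with an ethyl group behind it, and C10 carries a methyl group; C2 and C10 are joined by a double bond drawn cis. In the other molecule O4 is bonded to H4 and to O1, and O1 is bonded to C6, which also holds the carbonyl oxygen O8 and a methyl group. The step as drawn is `CCC(=O)/[CH:2]=[CH:10]\C.C[C:6](=[O:8])[O:1][OH:4]>>CCC(=O)[C@@H:2]1[C@H:10](C)[O:4]1.C[C:6]([OH:8])=[O:1]`.

The step drawn here, read from left to right, is an epoxidation of an alkene by a peracid (the Prilezhaev reaction).

Which bonds change? C10-O4 forms, C2-O4 forms and H4-O8 forms, while O4-H4 breaks and O4-O1 breaks. C10-C2 drops to a single bond, O1-C6 rises to a double bond, and C6-O8 drops to a single bond. The transition state is s-cis: the oxygen of the non-reacting carbonyl group stands on the same side of its bond to C2 as the double bond C10-C2.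

What might one foresee from these structures? The forecaster reasoned that the peracid oxygen would act as an electrophile. It argued that the ketone should draw electron density from the double bond and make the alkene a poorer partner. That should raise the barrier, and the methyl group on C10 should help a little by donation. For the overall balance the forecaster reasoned that a weak oxygen-oxygen single bond and a carbon-carbon pi bond would be traded for two strong carbon-oxygen single bonds and a carboxylic acid. The step should therefore run strongly downhill.

How high is the barrier? Unless something else is named, barriers are counted from the separated molecules and given in electronic energy, in the gas phase, at ωB97M-V/def2-TZVP//B3LYP-D3(BJ)/def2-SVP. The climb to the saddle point comes out as a 24.4 kcal/mol barrier at ωB97M-V/def2-TZVP//B3LYP-D3(BJ)/def2-SVP in the gas phase, in electronic energy, above the separated molecules. The blind forecast of 21.0 kcal/mol for the barrier in electronic energy above the separated molecules at ωB97M-V/def2-TZVP//B3LYP-D3(BJ)/def2-SVP in the gas phase lies 3.4 kcal/mol under the calculated value.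

What becomes of that climb in other kinds of energy? With zero-point energy the calculation has a 23.9 kcal/mol barrier at ωB97M-V/def2-TZVP//B3LYP-D3(BJ)/def2-SVP in the gas phase, in electronic energy with zero-point energy, above the separated molecules. Enthalpy brings a 23.9 kcal/mol barrier at ωB97M-V/def2-TZVP//B3LYP-D3(BJ)/def2-SVP in the gas phase, in enthalpy, above the separated molecules. Free energy brings a 34.8 kcal/mol barrier at ωB97M-V/def2-TZVP//B3LYP-D3(BJ)/def2-SVP in the gas phase, in free energy (harmonic, 1 atm), above the separated molecules. The treatment of low modes gives a 36.3 kcal/mol barrier at ωB97M-V/def2-TZVP//B3LYP-D3(BJ)/def2-SVP in the gas phase, in free energy (low modes after Grimme, 1 atm), above the separated molecules. For dissolved molecules the standard state of a free energy is unit molar concentration of each species. On that footing the harmonic treatment gives a 32.9 kcal/mol barrier at ωB97M-V/def2-TZVP//B3LYP-D3(BJ)/def2-SVP in the gas phase, in free energy (harmonic, 1 M), above the separated molecules. The low-mode treatment on the same footing gives a 34.4 kcal/mol barrier at ωB97M-V/def2-TZVP//B3LYP-D3(BJ)/def2-SVP in the gas phase, in free energy (low modes after Grimme, 1 M), above the separated molecules.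

Where does the count begin? The two molecules can also start from the complex that they form. From that complex the calculation reaches a 32.3 kcal/mol barrier at ωB97M-V/def2-TZVP//B3LYP-D3(BJ)/def2-SVP in the gas phase, in electronic energy, above the complex of the two partners. The same zero in free energy yields a 30.6 kcal/mol barrier at ωB97M-V/def2-TZVP//B3LYP-D3(BJ)/def2-SVP in the gas phase, in free energy (harmonic, 1 atm), above the complex of the two partners. Counted from the complex of the two partners the barrier in electronic energy at B3LYP-D3(BJ)/def2-SVP in the gas phase is 11.0 kcal/mol higher than counted from the separated molecules. The depth of the complex is no sharp number here: in a double-zeta basis close partners borrow each other's basis functions, and that lowers both the complex and the transition state by a few kcal/mol against the separated molecules.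

Where does the step lead? The path shows a -49.0 kcal/mol reaction energy at B3LYP-D3(BJ)/def2-SVP in the gas phase, in electronic energy, between the minima at the two ends of the path. The path also shows a -51.0 kcal/mol reaction energy at ωB97M-V/def2-TZVP//B3LYP-D3(BJ)/def2-SVP in the gas phase, in electronic energy, between the minima at the two ends of the path. The step comes to a -49.5 kcal/mol reaction energy at ωB97M-V/def2-TZVP//B3LYP-D3(BJ)/def2-SVP in the gas phase, in electronic energy, between the separate, relaxed molecules of the two sides. The blind forecast of -56.0 kcal/mol for the reaction energy in electronic energy between the separate, relaxed molecules of the two sides at ωB97M-V/def2-TZVP//B3LYP-D3(BJ)/def2-SVP in the gas phase lies 6.5 kcal/mol under the calculated value.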